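`Fc1ccc([C:9]#[N+:4][O-:8])cc1.COC[C:2]#[CH:1]>>COC[c:2]1[o:8][n:4][c:9](-c2ccc(F)cc2)[cH:1]1`

`Fc1ccc([C:9]#[N+:4][O-:8])cc1.FC(F)(F)[C:2]#[CH:1]>>Fc1ccc(-[c:9]2[n:4][o:8][c:2](C(F)(F)F)[cH:1]2)cc1`

The pair shown is made of two reactions of a single class: each time, from left to right as drawn, a 1,3-dipolar cycloaddition of a nitrile oxide to an alkyne.

The nitrile oxide is the same on the bench in both cases: the methoxymethyl member and the trifluoromethyl member each start from a fluorophenyl ring on C9, with C9 triple-bonded to N4 and N4 carrying O8. As drawn, N4 has a positive formal charge and O8 a negative one. The other molecule on the left-hand side is a terminal alkyne in each member, with a hydrogen on C1 and a triple bond between C1 and C2.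

The right-hand side of each reaction is one molecule, an isoxazole: a ring of five atoms running C1, C2, O8, N4, C9 and back to C1, drawn with the formal charges gone. Two bonds form, C9-C1 and O8-C2, and those are what the right-hand side has that the left-hand side has not. Nothing comes off either molecule: C9-N4 and C1-C2 are triple bonds on the left-hand side and ring bonds on the right-hand side, with each pair of atoms still joined.

The one change between the members is the group on C2. The methoxymethyl member carries a methoxymethyl group, attached through its methylene carbon; the trifluoromethyl member carries a trifluoromethyl group, attached through its carbon. On the left-hand side the group stands on the alkyne carbon C2, and on the right-hand side on the ring carbon C2, which is bonded to O8. On both sides, then, it stands directly on an atom whose bonds change.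

Two reaction energies within 1.0 kcal/mol of each other are too close to call; otherwise the more negative one is named as the lower; only the kind of energy changes; level and medium stay B3LYP-D3(BJ)/def2-SVP and the gas phase; the same structures, optimised at B3LYP-D3(BJ)/def2-SVP, are used for both kinds of energy, and the harmonic frequencies come from that level; either member's reaction energy is a difference between the separate, relaxed molecules of the two sides: right-hand side less left-hand side; each free energy is that of ideal gases at 1 atm and 298.15 K; where two molecules become one, the free motion of two is traded for vibration in one, and the entropy so lost puts the reaction energy in free energy above the electronic one.

The methoxymethyl member has a reaction energy of -83.1 kcal/mol in electronic energy, the trifluoromethyl member one of -83.4 kcal/mol; with a difference of 0.3 kcal/mol no lower member is named.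

Taken in free energy, the reaction energy is -65.5 kcal/mol in the methoxymethyl member's case and -66.7 kcal/mol in the trifluoromethyl member's; the two differ by 1.2 kcal/mol, with the trifluoromethyl member the lower.

On paper, the trifluoromethyl member's reaction forwards and the methoxymethyl member's backwards add up to an exchange, whose energy is the trifluoromethyl member's reaction energy less the methoxymethyl member's.

As the kind of energy changes, the methoxymethyl member's reaction energy shifts by +17.6 kcal/mol, the trifluoromethyl member's by +16.7 kcal/mol; that takes the difference from -0.3 kcal/mol to -1.2 kcal/mol: a change of 0.9 kcal/mol.

For this class the count runs over 101 pairs, which draw on 82 reactions: a reaction energy shifts by 17.8 kcal/mol in the median, a difference by 0.8 kcal/mol (sizes only); eight in ten differences change by 1.6 kcal/mol at most; a lower member can be named in electronic energy in 61 pairs: in free energy the same member is lower in 52, the other in none, and the call is too close in 9; this pair is one of the pairs counted for the class.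

Given a further pair from this class, carry the difference in electronic energy over unchanged; eight times out of ten the difference in free energy lies within 1.6 kcal/mol of that; the ranking is kept in 52 of 61 ranked pairs; single reaction energies are shifted at least twice as much, 17.8 kcal/mol against 0.8 kcal/mol in the median; the counts compare one setting with the other and give no verdict on the harmonic treatment.

This pair: a change of 0.9 kcal/mol in the difference, within the 1.6 kcal/mol that covers eight pairs in ten; in electronic energy no lower member can be named, while in free energy the trifluoromethyl member lies lower.

How often such an estimate holds was counted on some computed cases of the class; for further cases it may hold less often.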